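A: Read the structures as drawn. In `CC(=O)c1ccc([B:7](C)[CH2:1][C:2]#[N:3])cc1` boron B7 bears a methyl group, a cyanomethyl group attached through C1, and a 4-acetylphenyl group. In `CC(C)[B:7](C)[CH2:1][C:2]#[N:3]` B7 bears the same methyl and cyanomethyl groups, with an isopropyl group in place of the ring.

B: And the reaction?

A: For the 4-acetylphenyl member it runs `CC(=O)c1ccc([B:7](C)[CH2:1][C:2]#[N:3])cc1>>CC(=O)c1ccc([B:7](C)[N:3]=[C:2]=[CH2:1])cc1`. B7-N3 forms, B7-C1 breaks, C1-C2 rises to a double bond, and C2-N3 drops from a triple to a double bond.

B: Where does the varied group sit relative to those bonds?

A: Directly on B7, the atom at which one bond forms and another breaks.

B: What would one expect from the structures alone?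

A: The forecaster reasoned that negative charge would build on the cyanomethyl fragment as B7-C1 stretched. It reasoned that the lone pair on N3 would donate into the empty orbital on boron. The isopropyl group was thought to push density into that orbital and make boron a weaker acceptor. The forecaster expected the acetyl-bearing ring to draw density from boron and to take up some of the developing charge. It concluded that the 4-acetylphenyl member would have the lower barrier. It also guessed a size for the gap between the two.

B: What does the calculation give?

A: The level is ωB97M-V/def2-TZVP//B3LYP-D3(BJ)/def2-SVP in the gas phase, the energies are given in electronic energy and a barrier is counted from the reactant at its lowest located minimum, unless something else is named. On the order of the two barriers, the blind forecast that the 4-acetylphenyl member would have the lower barrier holds: the barrier in electronic energy above the reactant at its lowest located minimum at ωB97M-V/def2-TZVP//B3LYP-D3(BJ)/def2-SVP in the gas phase for the 4-acetylphenyl member, 26.3 kcal/mol, is lower than that for the isopropyl member, 27.4 kcal/mol. The barrier in electronic energy above the reactant at its lowest located minimum at ωB97M-V/def2-TZVP//B3LYP-D3(BJ)/def2-SVP in the gas phase of the 4-acetylphenyl member lies 1.1 kcal/mol below that of the isopropyl member. The blind forecast of 2.0 kcal/mol for the gap by which the 4-acetylphenyl member would lie below the other, both barriers taken in electronic energy above the reactant at its lowest located minimum at ωB97M-V/def2-TZVP//B3LYP-D3(BJ)/def2-SVP in the gas phase, came out 0.9 kcal/mol too large, which counts as a hit.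

B: Now the transition states. The varied group sits on B7. How far has B7-C1 come in each member?

A: By bond order is meant the Wiberg bond order in the IAO basis, at B3LYP-D3(BJ)/def2-SVP. B7-C1 has made 61% of its change in bond order at the transition state of the 4-acetylphenyl member, and B7-C1 has made 66% of its change in bond order at the transition state of the isopropyl member.

B: And B7-N3, with the step as a whole?

A: The two members are about the same in the mean share of their change in bond order that the two forming and breaking bonds have made, the share of its change in bond order that B7-N3 has made and the synchronicity, all at the transition state. The transition state is central in both members.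

B: Where does the step end?

A: The reaction energy in electronic energy between the reactant and the product, each at its lowest located minimum at ωB97M-V/def2-TZVP//B3LYP-D3(BJ)/def2-SVP in the gas phase for the 4-acetylphenyl member, -0.6 kcal/mol, is lower than that for the isopropyl member, 1.1 kcal/mol.

B: And the barriers at the geometry's own level?

A: The barrier in electronic energy above the reactant at its lowest located minimum at B3LYP-D3(BJ)/def2-SVP in the gas phase for the isopropyl member, 27.2 kcal/mol, and that for the 4-acetylphenyl member, 26.7 kcal/mol, are about the same.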